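What exactly changes between the atoms when this ring meets this alkyne? Let us take it slowly, beginning at the reacting atoms. The ring `C[c:8]1[n:3][n:11][cH:2][n:9][n:6]1` is six-membered, with four nitrogens and two carbons; C8 bears a methyl group and C2 bears a hydrogen. The alkyne `CC(C)[C:7]#[CH:4]` is terminal: C4 bears a hydrogen, and C7 bears an isopropyl group. On the other side of the arrow stands a single molecule, `CC(C)[C:7]1=[CH:4][C@H:2]2[N:11]=[N:3][C@:8]1(C)[N:6]=[N:9]2`. The step drawn here, read from left to right, is a Diels-Alder reaction of an azine with an alkyne.

Now compare the two sides label by label. In the ring, C8 and C2 stand opposite each other. Two bonds are new on the product side: C8-C7 and C2-C4. No bond between labelled atoms is gone. C8-N3, C8-N6, N9-C2 and N11-C2 each drop to a single bond. N3-N11 and N6-N9 each rise to a double bond. C7-C4, a triple bond in the alkyne, is a double bond in the product. The product is bicyclic, with C8 and C2 as its bridgeheads and three two-atom bridges between them: N3 and N11, N6 and N9, C7 and C4.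

The energies are electronic, in the gas phase; the geometries come from B3LYP-D3(BJ)/def2-SVP and stay the same at both levels; by reaction energy is meant the difference between the separate, relaxed molecules of the two sides. This step's reaction energy reads -29.6 kcal/mol at B3LYP/def2-SVP and -39.5 kcal/mol at B3LYP-D3(BJ)/def2-SVP: a shift of -9.9 kcal/mol. Among the 182 steps counted for this class, the median shift is -8.8 kcal/mol and eight of ten fall between -11.0 kcal/mol and -6.9 kcal/mol; among those counted, this step lies inside that span. Given a further step of the class, take 8.8 kcal/mol off the value at B3LYP/def2-SVP, and the result estimates that step's reaction energy at B3LYP-D3(BJ)/def2-SVP, usually to within 2.2 kcal/mol, as far as that span reaches from the median; it is the shift's spread that the margin measures: how near either level comes to the true value is another matter. This step by the rule: -29.6 kcal/mol less 8.8 kcal/mol comes to -38.4 kcal/mol; the calculation at B3LYP-D3(BJ)/def2-SVP has -39.5 kcal/mol; the difference, 1.1 kcal/mol, is inside the margin; without the median shift the two values lie 9.9 kcal/mol apart.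

How often such an estimate holds was counted on some computed cases of the class; for further cases it may hold less often.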